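Start with what is drawn on the board. Here is the 2-fluorophenyl member: `CC[N+:6](=[CH2:5])[O-:4].Fc1ccccc1[C:3]#[CH:2]>>CC[N:6]1[CH2:5][C:3](c2ccccc2F)=[CH:2][O:4]1`. And here is the difluoromethyl member: `CC[N+:6](=[CH2:5])[O-:4].FC(F)[C:3]#[CH:2]>>CC[N:6]1[CH2:5][C:3](C(F)F)=[CH:2][O:4]1`. What do you see? The partner on the left is the same nitrone in both, with an ethyl group on N6, a bare methylene end at C5 and the formal negative charge on O4. On the alkyne, C2 is the terminal carbon and keeps its hydrogen. Two bonds must form, C5-C3 and O4-C2. The product ring holds five atoms: N6, C5, C3, C2 and O4.

Where is the change? It sits directly on C3, an atom that gains a bond. One member carries a 2-fluorophenyl group there, with the fluorine on the ring carbon next to the point of attachment. The other carries a difluoromethyl group, with both fluorines on the carbon joined to C3.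

What would you expect from these drawings alone? The forecaster reasoned that a nitrone should be helped by anything that makes the alkyne electron-poor. The forecaster argued that the two fluorines of the difluoromethyl group would pull density out of the triple bond. It judged that this compact group would pose little obstacle to the incoming nitrone carbon. The ring fluorine of the 2-fluorophenyl group was thought to act weakly from its distance, and the ring was expected to offer only modest conjugative help. The forecaster concluded that the difluoromethyl member would have the lower barrier and guessed the size of the gap as well.

Now for the energies: unless something else is named, an energy here is an electronic energy at ωB97M-V/def2-TZVP on geometries from B3LYP-D3(BJ)/def2-SVP in the gas phase and a barrier is counted from the separated molecules. On the order of the two members, the blind forecast that the difluoromethyl member would have the lower barrier holds: the barrier in electronic energy above the separated molecules at ωB97M-V/def2-TZVP//B3LYP-D3(BJ)/def2-SVP in the gas phase for the difluoromethyl member, 9.1 kcal/mol, is lower than that for the 2-fluorophenyl member, 12.1 kcal/mol. Put as a difference, the barrier in electronic energy above the separated molecules at ωB97M-V/def2-TZVP//B3LYP-D3(BJ)/def2-SVP in the gas phase of the 2-fluorophenyl member lies 3.0 kcal/mol above that of the difluoromethyl member. The blind forecast of 2.0 kcal/mol for the gap by which the difluoromethyl member would lie below the other, both barriers taken in electronic energy above the separated molecules at ωB97M-V/def2-TZVP//B3LYP-D3(BJ)/def2-SVP in the gas phase, came out 1.0 kcal/mol too small, which counts as a hit.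

Next, open up each transition state. By bond order is meant the Wiberg bond order in the IAO basis, by charge the IAO charge, at B3LYP-D3(BJ)/def2-SVP. Where on the path does the saddle point stand? The transition state is early in both members.

The changed group stands on C3. Take the bond that ends on that carbon, then its partner at the other end of the alkyne. At the transition state of the difluoromethyl member, C5-C3 and O4-C2 are about equally far along. At the transition state of the 2-fluorophenyl member, O4-C2 and C5-C3 are about equally far along. Across the pair, the two members are about the same in the share of its change in bond order that C5-C3 has made, the share of its change in bond order that O4-C2 has made, the charge on C5, the charge on O4 and the charge on C2, all at the transition state.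

What of the atom that bears the group? Here, the charge on C3 at the transition state of the difluoromethyl member, -0.15 e, is more negative than that at the transition state of the 2-fluorophenyl member, -0.11 e.

And where does the step end? The reaction energy in electronic energy between the separate, relaxed molecules of the two sides at ωB97M-V/def2-TZVP//B3LYP-D3(BJ)/def2-SVP in the gas phase for the 2-fluorophenyl member, -52.0 kcal/mol, is higher than that for the difluoromethyl member, -55.8 kcal/mol.

Finally, take the geometries' own level: the barrier in electronic energy above the separated molecules at B3LYP-D3(BJ)/def2-SVP in the gas phase for the 2-fluorophenyl member, 7.0 kcal/mol, is higher than that for the difluoromethyl member, 3.5 kcal/mol.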